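`O=[C:8]1[CH2:2][C@@:7](c2ccccc2Cl)(C(F)(F)F)[O:6]1`

The bonds C2-C7, O6-C8, C2-C8 and C7-O6 are the four at stake in `O=[C:8]1[CH2:2][C@@:7](c2ccccc2Cl)(C(F)(F)F)[O:6]1>>O=[C:8]=[CH2:2].FC(F)(F)[C:7](c1ccccc1Cl)=[O:6]`. None of them is new: the atoms of each pair are already joined in the reactant, so nothing has to be made between atoms that stand apart. C2-C7 breaks. O6-C8 breaks. C2-C8 rises to a double bond, and C7-O6 rises to a double bond.

The reactant `O=[C:8]1[CH2:2][C@@:7](c2ccccc2Cl)(C(F)(F)F)[O:6]1` is a four-membered lactone, a beta-lactone. Going round its ring, C8 is the carbonyl carbon, joined to the methylene carbon C2 and to the ring oxygen O6, while C2 is joined to C7 and C7 is joined to O6. Besides these two ring neighbours, C7 carries the trifluoromethyl group and an aryl ring with a chlorine atom in the ortho position. It is a stereocentre in the reactant and is none in the ketone that results.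

C2-C7 and O6-C8 share no atom, so losing both divides the ring into two pairs of atoms, and one molecule becomes two. One fragment keeps C2 and C8 with the carbonyl oxygen on C8. This is ketene, `[CH2:2]=[C:8]=O`, in which C8 is doubly bonded to C2 and to its oxygen. The other fragment keeps C7 and O6 with both substituents. This is the ketone `[O:6]=[C:7](c1ccccc1Cl)C(F)(F)F`, in which C7 carries the trifluoromethyl group, the aryl ring and the double bond to O6. The aryl ring and the trifluoromethyl group stay as drawn on both sides of the arrow. The drawings show which bonds change; they do not show the order in which they do so, and this discussion leaves that open.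

Each number in a solvent rests on single points at the gas-phase geometries, in electronic energy at B3LYP-D3(BJ)/def2-SVP, and is set against the gas phase; the barrier is counted from the minimum at the reactant end of the path; up to 0.5 kcal/mol counts as about the same. The cleavage of the lactone comes out with a barrier of 56.6 kcal/mol in the gas phase. With the conductor-like model, acetonitrile raises the barrier by 1.2 kcal/mol; toluene raises it by 0.7 kcal/mol. With SMD, acetonitrile raises the barrier by 1.7 kcal/mol; toluene raises it by 1.0 kcal/mol. Which of the two continuum models is used, the conductor-like one or SMD, moves the barrier by no more than 0.5 kcal/mol for either solvent. By charge is meant the IAO charge. The labelled atoms are the ring atoms of the lactone as drawn, C8, C2, C7 and O6, and at them C2-C7 and O6-C8 break and C2-C8 and C7-O6 each rise to a double bond. Signs aside, the labelled atoms bear 0.23 e more charge at the transition state than at the reactant end of the path. In every 100 steps computed alike whose labelled atoms bear over 0.10 e more charge, signs aside, at the transition state, acetonitrile in the conductor-like model lowers the barrier in 64, raises it in 15 and leaves it about the same in 21: this step belongs to the 15 with the higher barrier; in SMD acetonitrile raises this step's barrier.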